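`C/[C:8]([C:1](O)=[CH2:5])=[C:6](/C)N`

One bond has to be made: C6-C5 forms, and with it a ring of four atoms closes through C5, C1, C8 and C6. Along the chain, C1-C5 drops to a single bond, C1-C8 rises to a double bond, and C8-C6 drops to a single bond. No bond is broken outright.

What is changed between the two reactions? In the amino member the step is `C/[C:8]([C:1](O)=[CH2:5])=[C:6](/C)N>>C[C:8]1=[C:1](O)[CH2:5][C:6]1(C)N`, and C6 carries an amino group beside its methyl group. In the hydrogen member, `C/[CH:6]=[C:8](/C)[C:1](O)=[CH2:5]>>C[CH:6]1[CH2:5][C:1](O)=[C:8]1C`, the same carbon carries a hydrogen in that place. Everything else is alike: the hydroxyl group on C1, the methyl group on C8, the methylene end C5.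

Where does the changed group sit relative to the reacting atoms? It sits directly on C6, an atom that gains the new bond and gives up its double bond to C8. Three questions are open. What does the group do to the height of the climb? Is the new bond as long at the saddle point of one reaction as at that of the other? Where does each step end?

The height comes before the rest, and it needs a convention: barriers are counted from the minimum at the reactant end of the path; unless something else is named they are given in electronic energy, in the gas phase, at ωB97M-V/def2-TZVP//B3LYP-D3(BJ)/def2-SVP.

With that settled, the calculation gives a clear statement on the climb: going from the hydrogen member to the amino member lowers the barrier in electronic energy above the minimum at the reactant end of the path at ωB97M-V/def2-TZVP//B3LYP-D3(BJ)/def2-SVP in the gas phase by 10.1 kcal/mol, from 46.1 kcal/mol to 36.0 kcal/mol.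

Now the transition states. The amino group stands on C6. The bond to ask about is C6-C5, the one that closes the ring. How long is it at each saddle point? According to the calculation, C6-C5 at the transition state of the hydrogen member, 2.21 Å, and that bond at the transition state of the amino member, 2.22 Å, are about the same.

Where along the way from open chain to ring does each saddle point lie? On the calculated paths, the transition state is central in both members.

Where does the step end? The products are `C[C:8]1=[C:1](O)[CH2:5][C:6]1(C)N` and `C[C:8]1=[C:1](O)[CH2:5][CH:6]1C`, each a four-membered ring with C6 now bonded to four neighbours. For the two ring closures the calculation finds that the reaction energy in electronic energy between the minima at the two ends of the path at ωB97M-V/def2-TZVP//B3LYP-D3(BJ)/def2-SVP in the gas phase for the amino member, 7.7 kcal/mol, is higher than that for the hydrogen member, 4.3 kcal/mol.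

How do the two climbs look at the level of the geometries themselves? There the calculation gives a barrier for the hydrogen member of 44.6 kcal/mol in electronic energy above the minimum at the reactant end of the path at B3LYP-D3(BJ)/def2-SVP in the gas phase.

The other reaction shows a barrier for the amino member of 34.2 kcal/mol in electronic energy above the minimum at the reactant end of the path at B3LYP-D3(BJ)/def2-SVP in the gas phase.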